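How high is the barrier for the fragmentation of `O=[C:6]1[CH2:1][C@H:4](c2ccc(C(F)(F)F)cc2)[O:8]1` into `C=C=O` and `O=Cc1ccc(C(F)(F)F)cc1`, and what does its value depend on?

The reactant is a four-membered ring of three carbons and one oxygen. C6 carries the carbonyl oxygen and is bonded to the ring oxygen O8 and to C1, a methylene group. C4 carries one hydrogen and a phenyl ring with a trifluoromethyl group in the para position, and it is bonded to C1 and O8. In this step C1-C4 breaks and O8-C6 breaks. C1-C6 rises to a double bond, giving the ketene, and C4-O8 rises to a double bond, giving the aldehyde.

The forecaster pictured a twisted transition state with positive charge on C4 and negative charge on O8. The aryl group on C4 should help carry that positive charge, but the trifluoromethyl group should blunt that help. It reasoned that no solvent would be present to stabilize the separated charge. It concluded that the forming double bonds would repay only part of the cost of breaking two ring bonds. The forecaster argued that opening the small ring should favour the fragmentation as a whole. It judged that ketene would be a high-energy product, and it expected the products to lie above the reactant in electronic energy.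

The answer now needs an energy scale. Throughout, barriers are counted from the reactant at its lowest located minimum; unless something else is named they are given in electronic energy, in the gas phase, at ωB97M-V/def2-TZVP//B3LYP-D3(BJ)/def2-SVP. For this saddle point the calculation finds a barrier of 54.2 kcal/mol in electronic energy above the reactant at its lowest located minimum at ωB97M-V/def2-TZVP//B3LYP-D3(BJ)/def2-SVP in the gas phase. The blind forecast of 43.0 kcal/mol for the barrier in electronic energy above the reactant at its lowest located minimum at ωB97M-V/def2-TZVP//B3LYP-D3(BJ)/def2-SVP in the gas phase came out 11.2 kcal/mol too low.

The bare electronic energy is the first of several ways to quote this climb. Zero-point energy is the vibrational energy that a molecule keeps even in its lowest state. Taking it into the count gives a barrier of 51.4 kcal/mol in electronic energy with zero-point energy above the reactant at its lowest located minimum at ωB97M-V/def2-TZVP//B3LYP-D3(BJ)/def2-SVP in the gas phase. Next comes a barrier of 51.7 kcal/mol in enthalpy above the reactant at its lowest located minimum at ωB97M-V/def2-TZVP//B3LYP-D3(BJ)/def2-SVP in the gas phase. The step to free energy brings a barrier of 51.5 kcal/mol in free energy (harmonic, 1 atm) above the reactant at its lowest located minimum at ωB97M-V/def2-TZVP//B3LYP-D3(BJ)/def2-SVP in the gas phase. Moving to the other standard state gives a barrier of 51.5 kcal/mol in free energy (harmonic, 1 M) above the reactant at its lowest located minimum at ωB97M-V/def2-TZVP//B3LYP-D3(BJ)/def2-SVP in the gas phase. A separate treatment of the low modes leads to a barrier of 51.2 kcal/mol in free energy (low modes after Grimme, 1 atm) above the reactant at its lowest located minimum at ωB97M-V/def2-TZVP//B3LYP-D3(BJ)/def2-SVP in the gas phase. With both changes in place, the value is a barrier of 51.2 kcal/mol in free energy (low modes after Grimme, 1 M) above the reactant at its lowest located minimum at ωB97M-V/def2-TZVP//B3LYP-D3(BJ)/def2-SVP in the gas phase.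

Where does the count begin? The reactant is a single molecule, and a second starting point is the path's own end, with a barrier of 54.2 kcal/mol in electronic energy above the minimum at the reactant end of the path at ωB97M-V/def2-TZVP//B3LYP-D3(BJ)/def2-SVP in the gas phase.

The remaining question concerns the energy of the whole step. The calculation arrives at a reaction energy in electronic energy between the separate, relaxed molecules of the two sides at ωB97M-V/def2-TZVP//B3LYP-D3(BJ)/def2-SVP in the gas phase that comes to 28.6 kcal/mol. The blind forecast of 10.0 kcal/mol for the reaction energy in electronic energy between the separate, relaxed molecules of the two sides at ωB97M-V/def2-TZVP//B3LYP-D3(BJ)/def2-SVP in the gas phase came out 18.6 kcal/mol too low.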